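The case under discussion is this structure: `O[CH2:2][c:8]1[c:6]([cH:9]ccc1)-[c:7]1[cH:1]c(Cl)cn2[c:3]1[n:10]c(c2[N+]([O-])=O)CS(c1ccccc1)(=O)=O`. Both geometries and energies come from OrbMol v2, a neural network potential. Begin at the nitro group, which hangs from a carbon of a five-membered aromatic ring. The neighbouring ring carbon carries a methylene group, and that methylene leads through a sulfonyl group to a phenyl ring. The next ring atom is N10, bonded in turn to C3. C3 is a fusion atom: it shares a bond with a ring nitrogen that also belongs to a six-membered ring. Going round that six-membered ring from the nitrogen, one meets a carbon bearing hydrogen, a carbon bearing chlorine, then C1 and C7, and C7 closes back onto C3. From C7 a single bond, C7-C6, reaches a benzene ring that also holds a hydroxymethyl group, and H2 sits on the carbon of that group. C7-C6 is the sole link between the two ring systems, and it is the moving part. Next to the axis, C8 bears a methylene carbon, C9 bears a hydrogen, C3 belongs to a fused ring and C1 bears a hydrogen. What happens here is a biaryl-type turn through the plane.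

The drawing leaves several matters open, for start and end look the same on paper. Which atoms face each other when the rings pass through a common plane, and how near do they come? How far apart do the ring planes stand at each point? Does the bond C7-C6 or the angle at C7 give way during the passage? What does the climb cost, and does either form end up lower?

In the flat form C3 lines up with C9, and C1 with C8. The angle between the two ring planes is about 75° in the form it leaves, 3° in the transition state and about 55° in the form it reaches. The torsion angle C3-C7-C6-C8 measures 179° in the transition state. C7-C6 is 1.49 Å in the form it leaves, 1.50 Å in the transition state and 1.49 Å in the form it reaches, and the angle C1-C7-C6 stays at 123° throughout. Where C3 passes C9, the nearest approach is N10···H9 at 2.00 Å, and where C1 passes C8, the nearest approach is H1···H2 at 1.85 Å. N10 here is the ring nitrogen met early in this walk. The potential approximates ωB97M-V/def2-TZVPD. The energies complete the account. Energies are gas-phase electronic energy, measured from the starting form. The turn demands a climb of 8.7 kcal/mol to the saddle point. The path began from one initial conformer. The end minus the start is 0.1 kcal/mol, too little to call one the lower. The passage with C3 facing C8 was not computed.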